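In `C/[CH:3]=[N:5]\[NH:6][CH2:7][OH:4]` the carbon C3 carries a methyl group and a hydrogen and is doubly bonded to N5. N5 is joined to N6, which bears a hydrogen, and N6 is joined to the methylene carbon C7. The hydroxyl oxygen O4 sits on C7. The chain from C3 through N5 and N6 to C7 thus links the carbon that holds the hydroxyl group with the carbon of the double bond.

In `C[C@@H:3](/[N:5]=[NH+:6]\[CH2-:7])[OH:4]` the hydroxyl group stands on C3, which has become a stereocentre with four different neighbours. As drawn, C3-O4 forms and C7-O4 breaks, both in the same step. C3-N5 drops to a single bond. The double bond is now drawn between N5 and N6, N6 carries a formal positive charge, and C7, left with two hydrogens, carries a formal negative charge. A neutral reactant with no formal charges is turned into an isomer with separated formal charges, and the hydroxyl group has moved from one end of the chain to the other.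

The saddle point and the minima on both sides of it were optimised at B3LYP-D3(BJ)/def2-SVP; every other level is a single point on those geometries. How high is the barrier for this shift of the hydroxyl group, and what number does each level attach to it? What is the energy of the product end relative to the reactant end? One convention applies throughout: barriers are counted from the minimum at the reactant end of the path; unless something else is named they are given in electronic energy, in the gas phase, at B3LYP-D3(BJ)/def2-SVP.

For the climb to the saddle point, on the geometries optimised at B3LYP-D3(BJ)/def2-SVP, the saddle point's and those of the minima on both sides, the barrier in electronic energy above the minimum at the reactant end of the path in the gas phase comes to 63.6 kcal/mol at B3LYP-D3(BJ)/def2-SVP, 65.2 kcal/mol at B3LYP/def2-SVP and 62.1 kcal/mol at ωB97M-V/def2-TZVP.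

The reaction energies are taken in the same order of levels. The geometry's own level yields a reaction energy of 23.5 kcal/mol in electronic energy between the minima at the two ends of the path at B3LYP-D3(BJ)/def2-SVP in the gas phase. Leaving out the dispersion term leads to a reaction energy of 24.5 kcal/mol in electronic energy between the minima at the two ends of the path at B3LYP/def2-SVP//B3LYP-D3(BJ)/def2-SVP in the gas phase. The third level assigns the step a reaction energy of 26.3 kcal/mol in electronic energy between the minima at the two ends of the path at ωB97M-V/def2-TZVP//B3LYP-D3(BJ)/def2-SVP in the gas phase.

There remain the shifts of the barrier. As for the dispersion term, at B3LYP-D3(BJ)/def2-SVP, in electronic energy, the D3(BJ) dispersion term lowers the barrier, counted from the minimum at the reactant end of the path, by 1.6 kcal/mol. As for the third level, set against B3LYP-D3(BJ)/def2-SVP, ωB97M-V/def2-TZVP//B3LYP-D3(BJ)/def2-SVP lowers the barrier, counted from the minimum at the reactant end of the path, by 1.5 kcal/mol, both in electronic energy in the gas phase.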